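Which bonds have to be made in `CC(=O)[C:5]#[N+:2][O-:6].C1CC1[C:4]#[CH:9]>>CC(=O)[c:5]1[n:2][o:6][cH:9][c:4]1C1CC1`? Two: C5-C4 and O6-C9. And which have to be broken? None outright, as drawn. The step drawn here, read from left to right, is a 1,3-dipolar cycloaddition of a nitrile oxide to an alkyne. Take the first molecule. C5 carries an acetyl group and is joined by a triple bond to N2; N2 bears the formal positive charge and is bonded to O6, which bears the formal negative charge. What about the second molecule? It is a terminal alkyne with a triple bond between C4 and C9: C4 carries a cyclopropyl group, a three-membered carbon ring, and C9 carries a hydrogen. Where do the new bonds go? C5 and O6 are the ends of the three-atom chain, so C5-C4 joins the acetyl-bearing carbon to the cyclopropyl-bearing carbon, and O6-C9 joins the oxygen to the carbon with the hydrogen. In the product you read an isoxazole, a ring of five atoms in the drawn order C5, N2, O6, C9, C4, with no formal charges. C5-N2, N2-O6 and C4-C9 are ring bonds there. Barriers are heights above the separated molecules; all barriers rest on electronic energies from B3LYP-D3(BJ)/def2-SVP; the geometries are those optimised in the gas phase, and a solvent model enters by single-point energies on them. This step's barrier is 8.8 kcal/mol in the gas phase and 10.4 kcal/mol in a conductor-like polarizable continuum model of toluene; the shift with the change of medium is +1.6 kcal/mol. With 285 steps of this class counted, the shifts centre on a median of +1.1 kcal/mol, with eight of ten inside +0.6 kcal/mol to +1.6 kcal/mol; this step, itself counted, lies at the upper edge of that span. As for a further step of this class, the barrier in the conductor-like model of toluene is estimated as the one in the gas phase plus 1.1 kcal/mol; the margin that goes with the estimate is 0.5 kcal/mol (so far does the span reach from its median); the margin is on the shift alone, not on how true the continuum model is. On the present step 8.8 kcal/mol plus 1.1 kcal/mol comes out at 9.9 kcal/mol; in the conductor-like model of toluene the calculation finds 10.4 kcal/mol; the two lie 0.5 kcal/mol apart, inside the margin; with nothing added the gap would be 1.6 kcal/mol.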